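The bonds to be made and broken in `CO[C:2]1=[CH:7][CH2:3][CH2:6]1>>CO[C:2]([CH:7]=[CH2:3])=[CH2:6]` are C3-C6, which breaks, and C3-C7, C2-C6 and C7-C2, which change their order. The step drawn here, read from left to right, is an electrocyclic ring opening of a cyclobutene.

The reactant, `CO[C:2]1=[CH:7][CH2:3][CH2:6]1`, is a four-membered carbon ring, and its ring atoms run in the sequence C2, C7, C3, C6. C2 and C7 carry the double bond of the ring. C2 also bears a methoxy group, joined through oxygen, and has no hydrogen. C7 bears one hydrogen and no other substituent. C3 and C6 are the two methylene carbons of the ring, each with two hydrogens, and the single bond C3-C6 joins them. The methoxy group is the one substituent on the ring. Its oxygen and its methyl carbon carry no labels and stand outside the list of bonds that change, and the bond from C2 to that oxygen is drawn the same on both sides.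

C3-C6 breaks, and the ring is lost. C3 remains bonded to C7, and C6 remains bonded to C2. C3-C7 rises to a double bond, C2-C6 rises to a double bond, and C7-C2 drops to a single bond. The product, `[CH2:3]=[CH:7][C:2](=[CH2:6])OC`, is an open-chain diene: its two new double bonds end in methylene groups at C3 and C6, the methoxy group remains on C2, and C7 keeps its one hydrogen.

In this class one molecule passes through the saddle point; level, geometries and harmonic frequencies: B3LYP-D3(BJ)/def2-SVP, gas phase; both barriers count from the reactant at its lowest located minimum. Zero-point energy is what a molecule's vibrations keep at absolute zero; a barrier takes in its change from starting point to saddle point. The barrier goes from 38.4 kcal/mol in electronic energy to 36.4 kcal/mol with zero-point energy: by -2.0 kcal/mol. Four in five of 208 counted reactions of the class show a correction from -2.1 kcal/mol to -1.6 kcal/mol, median -1.8 kcal/mol. Among these reactions a correction of -1.8 kcal/mol brought the electronic barrier to the one with zero-point energy, within a margin of 0.3 kcal/mol, in at least four cases in five. What the median correction gives here, 36.6 kcal/mol, misses the computed 36.4 kcal/mol by 0.2 kcal/mol: inside the margin.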